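`CC(C)(C)/[CH:3]=[N+:2](/C)[O-:8].C[C:1]#[C:9]Br`

What changes at the transition state when the tert-butyl group on C3 is replaced by a 4-methoxyphenyl group?

A good question, and the place to begin is the drawing. The tert-butyl member is `CC(C)(C)/[CH:3]=[N+:2](/C)[O-:8].C[C:1]#[C:9]Br>>CC(C)(C)[C@H:3]1[N:2](C)[O:8][C:9](Br)=[C:1]1C`, and the 4-methoxyphenyl member is `COc1ccc(/[CH:3]=[N+:2](/C)[O-:8])cc1.C[C:1]#[C:9]Br>>COc1ccc([C@@H:3]2[N:2](C)[O:8][C:9](Br)=[C:1]2C)cc1`. Each molecule on the left carries a formal plus on N2 and a formal minus on O8, and the partner in each case is the same alkyne, `C[C:1]#[C:9]Br`. Two bonds form in one step, C3-C1 and O8-C9, and a five-membered ring closes from C3, N2, O8, C9 and C1. In that ring C3-N2 drops to a single bond, and C1-C9 drops from a triple to a double bond.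

Now look at where the change stands. The varied group hangs on C3, an atom that gains a bond in this step. O8, at the other end of the reacting atoms, is joined to C3 through N2.

There are three things to ask. What happens to the barrier? What happens to C3-C1, the bond on the carbon that carries the group? And what happens to O8-C9, the bond at the other end?

Barrier first. For the energies, here the level is ωB97M-V/def2-TZVP//B3LYP-D3(BJ)/def2-SVP in the gas phase, energies are told in electronic energy and a barrier is measured from the separated molecules, save where something else is named. With those terms settled, the calculation finds that going from the tert-butyl member to the 4-methoxyphenyl member lowers the barrier in electronic energy above the separated molecules at ωB97M-V/def2-TZVP//B3LYP-D3(BJ)/def2-SVP in the gas phase by 2.2 kcal/mol, from 18.5 kcal/mol to 16.3 kcal/mol.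

Now open each transition state and take the bonds one at a time. To speak of how far a bond has come we need a measure, and the bond orders are of Wiberg's kind, in the IAO basis, at B3LYP-D3(BJ)/def2-SVP. Begin with the bond on the changed carbon. The optimised structures have 2.29 Å for C3-C1 and 2.15 Å for O8-C9 at the transition state of the tert-butyl member, and 2.28 Å for C3-C1 and 2.04 Å for O8-C9 at the transition state of the 4-methoxyphenyl member. For C3-C1 itself, the two members are about the same in the C3-C1 distance and the share of its change in bond order that C3-C1 has made, all at the transition state. Take that as the finding for this bond.

Turn to the other end of the ring, to O8-C9. Here O8-C9 at the transition state of the 4-methoxyphenyl member, 2.04 Å, is shorter than that bond at the transition state of the tert-butyl member, 2.15 Å. On the scale of bond order, O8-C9 has made 27% of its change in bond order at the transition state of the tert-butyl member, and O8-C9 has made 32% of its change in bond order at the transition state of the 4-methoxyphenyl member. Inside the 4-methoxyphenyl member you can set the two new bonds side by side: at the transition state of the 4-methoxyphenyl member, O8-C9 and C3-C1 are about equally far along. Along the path, the transition state is early in both members.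

The remaining thing to read is where the step ends, at the product ring: the reaction energy in electronic energy between the separate, relaxed molecules of the two sides at ωB97M-V/def2-TZVP//B3LYP-D3(BJ)/def2-SVP in the gas phase for the tert-butyl member, -53.5 kcal/mol, is lower than that for the 4-methoxyphenyl member, -49.3 kcal/mol.

Does the barrier go with a bond length at the transition state here?

In this pair the lower barrier in electronic energy above the separated molecules at ωB97M-V/def2-TZVP//B3LYP-D3(BJ)/def2-SVP in the gas phase goes with the shorter O8-C9 distance at the transition state.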